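I start with what is drawn: `c12c([c:1]([O-:8])[nH]c1ccc(c2)F)/N=N/c1ccccc1.C[CH2:7][Br:6]>>Fc1cc2c(/N=N/c3ccccc3)[c:1]([O:8][CH2:7]C)[nH]c2cc1.[Br-:6]`

O8 bears the negative charge and sits on C1. C1 is a ring carbon bonded to the ring nitrogen, and that nitrogen carries a hydrogen. The next ring carbon bears the azo group, and the azo group bears a phenyl ring. Fluorine sits on the benzo ring. On the other partner, C7 is a methylene carbon. It bears a methyl group and Br6.

The drawing shows a substitution of halide by an aryloxide.

I commit to the bond changes now: one bond forms and one bond breaks. O8-C7 forms. C7-Br6 breaks, and the bromine leaves as bromide.

What should this cost? The forecaster reasoned that the charge on O8 would spread through C1 onto the azo group. That delocalisation should make O8 a rather weak nucleophile. The forecaster argued that alkylation would cost this delocalisation. It expected the electronic barrier to sit above the separated reactants. The forecaster assumed that bringing two species together would add a free-energy cost on top of that. It judged that the transition state should be fairly central. It pictured C7-Br6 stretched and O8-C7 partly formed there.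

Now I turn to the calculation, and I want two reference lengths. For the bond that breaks, I take C7-Br6 measuring 1.97 Å at the reactant end. For the bond that forms, I take O8-C7 measuring 1.45 Å at the end of the path.

Next comes the saddle point. The optimised structure has 1.95 Å for O8-C7 and 2.58 Å for C7-Br6 at the saddle point. Concerning the new bond, the guess of 2.01 Å for O8-C7 turned out 0.06 Å too long. The forecast of 2.39 Å for C7-Br6 was 0.19 Å too short.

How do the three atoms line up? The geometry has O8-C7-Br6 at 163° in the transition state.

How far have the bonds changed? Charges and Wiberg bond orders stem from GFN2-xTB. The saddle point carries an O8-C7 bond order of 0.35 at the saddle point and a C7-Br6 bond order of 0.44. On the ring side of O8, I read an O8-C1 bond order of 1.38.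

Which partner gives electrons? The substrate has given up charge at the transition state, and the bromoethane has taken up charge at the transition state.

Now the height of the climb. OrbMol v2 (a neural network potential) provided both energies and geometries. The scale is gas-phase free energy (1 atm, 298 K, Grimme's treatment of low modes), from the isolated molecules, except where stated. For this step I get a 25.9 kcal/mol barrier. The blind forecast of 15.0 kcal/mol for the barrier was 10.9 kcal/mol too low. The barrier belongs to one starting conformer.

One question remains: where do the two sides of the step stand? The calculation gives a reaction energy of 17.3 kcal/mol, between the separated, relaxed molecules of the two sides. The potential aims to copy ωB97M-V in def2-TZVPD. In a polar solvent, which stabilises the halide ion, such an alkylation as a rule runs downhill; the uphill reaction energy holds for the gas phase.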